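`C[Si](C)(C)C[C:8]([N:5](C)[SiH3:9])=[O:2]`

Two bonds are on the board: Si9-O2 has to form and Si9-N5 has to break, in the step we write as `C[Si](C)(C)C[C:8]([N:5](C)[SiH3:9])=[O:2]>>C[Si](C)(C)C/[C:8](=[N:5]\C)[O:2][SiH3:9]`. Let us read the left side atom by atom. N5 carries a methyl group and Si9, the silicon of the silyl group, and it is joined to C8. C8 holds O2 by a double bond, and its third partner is a methylene carbon, which in turn bears a trimethylsilyl group. On the right side Si9 stands on O2, the methyl group still stands on N5, and the methylene carbon stays on C8. In the drawing, N5-C8 rises to a double bond and C8-O2 drops to a single bond. So Si9 moves between two atoms, N5 and O2, that are both bonded to C8. The methylene carbon and the trimethylsilyl group keep their bonds on both sides of the arrow.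

The step drawn here, read from left to right, is a 1,3-shift of a silyl group from nitrogen to oxygen.

To talk about the path we need our terms. Energies are given in electronic energy at B3LYP-D3(BJ)/def2-SVP in the gas phase, unless something else is named, and a barrier is counted from the minimum at the reactant end of the path. By bond order is meant the Wiberg bond order in the IAO basis, by charge the IAO charge.

Our walk runs from the reactant end to the product end, and we keep our eyes on Si9 and its distances to O2 and N5. Near the opening of the stretch we look at Si9-O2 and Si9-N5. 2% into the stretch of the path in which the bonds change, the electronic energy at B3LYP-D3(BJ)/def2-SVP in the gas phase stands at 1.5 kcal/mol above the minimum at the reactant end of the path; Si9-O2 is 2.42 Å long (bond order 0.13), Si9-N5 is 1.81 Å long (0.77).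

Si9 is the atom on the move, and our question is the crossing itself. How high does the path go for Si9? In the calculation the crossing costs a 12.4 kcal/mol barrier in electronic energy above the minimum at the reactant end of the path at B3LYP-D3(BJ)/def2-SVP in the gas phase. Beside it stands a 10.1 kcal/mol barrier in electronic energy above the minimum at the reactant end of the path at ωB97M-V/def2-TZVP//B3LYP-D3(BJ)/def2-SVP in the gas phase.

Where on the path does that transition state lie? The transition state lies at 49% of the stretch of the path in which the bonds change. And how far have the bond changes come at that transition state? Judged by how far the bond changes have come at the transition state, 53% on average (under 40% early, over 60% late), the transition state is central; the per cent of the stretch says where it lies on the way, which is another measure. Along the path the bonds change in one stage.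

Now we look again at Si9, with O2 and N5 as its two neighbours. 50% into the stretch of the path in which the bonds change, the electronic energy at B3LYP-D3(BJ)/def2-SVP in the gas phase stands at 12.4 kcal/mol above the minimum at the reactant end of the path; Si9-O2 is 1.90 Å long (bond order 0.49), Si9-N5 is 2.02 Å long (0.45). The point at 50% of that stretch is not the path's end: its energy stands 6.7 kcal/mol above the minimum at the product end of the path. The calculation gives a reaction energy of 5.7 kcal/mol in electronic energy between the minima at the two ends of the path at B3LYP-D3(BJ)/def2-SVP in the gas phase.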